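I start with what is drawn: `c1ccc([C:1]#[N+:3][S-:4])cc1.C1CC1[CH:5]=[CH2:2]>>c1ccc([C:1]2=[N:3][S:4][C@@H:5](C3CC3)[CH2:2]2)cc1`. C1 carries the phenyl ring, and N3 links it to the terminal sulfur S4. On the alkene, C2 is a bare methylene end and C5 carries a cyclopropyl ring. Two bonds form, C1-C2 and S4-C5. C2-C5 drops to a single bond, and C1-N3 drops from a triple to a double bond. The product is `c1ccc(C2=NS[C@@H](C3CC3)C2)cc1`, a five-membered ring holding one nitrogen and one sulfur. I commit to that reading before I touch any energy.

Now the one change. The phenyl partner stays, and the alkene becomes `[CH2:2]=[CH:5]C1CCC1`. A cyclobutyl ring stands where the cyclopropyl ring stood. That ring sits directly on C5, and C5 is an atom that takes a new bond. No atom of either ring takes a new bond itself.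

What would the ring do? The forecaster reasoned that the cyclopropyl ring should donate into the double bond better than the cyclobutyl ring. It also judged the cyclopropyl ring to leave the approach of sulfur to C5 freer. The forecaster concluded that the cyclopropyl member would have the lower barrier, and it estimated the gap as well.

What follows is electronic energy at ωB97M-V/def2-TZVP on geometries from B3LYP-D3(BJ)/def2-SVP in the gas phase, with each barrier counted from the separated molecules, wherever nothing else is named. The order of the two members: the blind forecast that the cyclopropyl member would have the lower barrier does not hold: the barrier in electronic energy above the separated molecules at ωB97M-V/def2-TZVP//B3LYP-D3(BJ)/def2-SVP in the gas phase for the cyclobutyl member, 8.1 kcal/mol, is lower than that for the cyclopropyl member, 9.6 kcal/mol. The blind forecast of 1.2 kcal/mol for the gap by which the cyclopropyl member would lie below the other, both barriers taken in electronic energy above the separated molecules at ωB97M-V/def2-TZVP//B3LYP-D3(BJ)/def2-SVP in the gas phase, came out 2.7 kcal/mol too large. In the calculation, the barrier in electronic energy above the separated molecules at ωB97M-V/def2-TZVP//B3LYP-D3(BJ)/def2-SVP in the gas phase of the cyclobutyl member lies 1.5 kcal/mol below that of the cyclopropyl member.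

Now I look inside each transition state. The bond orders are of Wiberg's kind, in the IAO basis and the charges are IAO charges, at B3LYP-D3(BJ)/def2-SVP. The group stands on C5. The next bond I ask about is S4-C5. Here S4-C5 at the transition state of the cyclopropyl member, 2.86 Å, is longer than that bond at the transition state of the cyclobutyl member, 2.82 Å.

Then the other new bond, C1-C2. The optimised structures show C1-C2 at 2.23 Å at the transition state of the cyclopropyl member and C1-C2 at 2.26 Å at the transition state of the cyclobutyl member.

I place each saddle point on its path next, and the transition state is early in both members. Now the charges on the reacting atoms: the two members are about the same in the charge on C1, the charge on S4, the charge on C2 and the charge on C5, all at the transition state.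

I follow the step down to the ring products, and the reaction energy in electronic energy between the separate, relaxed molecules of the two sides at ωB97M-V/def2-TZVP//B3LYP-D3(BJ)/def2-SVP in the gas phase for the cyclobutyl member, -53.9 kcal/mol, is lower than that for the cyclopropyl member, -52.0 kcal/mol. Finally I turn back to the barriers: the barrier in electronic energy above the separated molecules at B3LYP-D3(BJ)/def2-SVP in the gas phase for the cyclopropyl member, 4.6 kcal/mol, is higher than that for the cyclobutyl member, 3.3 kcal/mol.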